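Reading `COC[C@@H]1C[C@:7]2(C)[N:3]=[N:9][C@H:2]1[N:6]=[N:5]2>>COC[C@@H]1C[C:7](C)=[N:3][N:9]=[CH:2]1.[N:6]#[N:5]` from left to right, C7-N5 breaks and N6-C2 breaks, and no pair of atoms that stands unbonded on the left is joined on the right. The remaining changes are changes of bond order: C7-N3 rises to a double bond, C2-N9 rises to a double bond, N9-N3 drops to a single bond and N5-N6 rises to a triple bond. The reactant, `COC[C@@H]1C[C@:7]2(C)[N:3]=[N:9][C@H:2]1[N:6]=[N:5]2`, is a bicycle built of three six-membered rings. Its bridgehead carbons are C7, which carries a methyl group, and C2, which carries a hydrogen. Three bridges of two atoms each join them. In the carbon bridge, a methylene group stands on C7 and a methine carbon bearing the methoxymethyl group stands on C2. One nitrogen bridge has N3 on C7 and N9 on C2, and the other has N5 on C7 and N6 on C2. Each nitrogen bridge links C7 to C2 through a nitrogen-nitrogen double bond. The reaction as drawn expels the bridge of N5 and N6 as `N#N` and keeps the bridge of N3 and N9. One neutral molecule gives two, and no atom carries a formal charge on either side. What remains is `COC[C@H]1[CH:2]=[N:9][N:3]=[C:7](C)C1`, a monocycle with a six-membered ring. That ring runs from C7 through N3, N9 and C2 to the methine carbon and the methylene group. Electron bookkeeping on the drawn structures involves three pairs: one from each carbon-nitrogen single bond that breaks and one from the nitrogen-nitrogen double bond that stays in the ring. These pairs end up as one new pi bond at each bridgehead carbon and a further pi bond between the departing nitrogens. C7 and C2 are stereocentres on the left and cease to be stereocentres on the right. The methine carbon remains one, and its bonds take no part in the changes drawn.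

Energies are electronic, at B3LYP-D3(BJ)/def2-SVP; the barrier is counted from the minimum at the reactant end of the path; each number in a solvent rests on single points at the gas-phase geometries and is set against the gas phase; 0.5 kcal/mol or less counts as about the same. The calculation gives the loss of dinitrogen a barrier of 9.5 kcal/mol in the gas phase. Acetonitrile leaves the barrier unchanged to the tenth of a kcal/mol in the conductor-like model and raises it by 0.4 kcal/mol in SMD: both count as about the same as in the gas phase. Toluene raises the barrier by 0.1 kcal/mol in the conductor-like model and raises it by 0.3 kcal/mol in SMD: both count as about the same as in the gas phase. Between the two solvents in the conductor-like model the barrier differs by 0.1 kcal/mol, which counts as about the same. The charges are IAO charges. The labelled atoms are, as drawn, the bridgehead carbons C7 and C2 and the four nitrogens N3, N9, N5 and N6; at them C7-N5 and N6-C2 break, C7-N3 and C2-N9 rise to double bonds, N9-N3 drops to a single bond and N5-N6 rises to a triple bond. At the transition state the labelled atoms bear about as much charge, signs aside, as at the reactant end of the path. Of every 100 steps computed alike whose labelled atoms bear about as much charge, signs aside, at the transition state, acetonitrile in the conductor-like model lowers the barrier in 51, leaves it about the same in 33 and raises it in 16: this step is one of the 33 with about the same barrier; in SMD acetonitrile leaves this step's barrier about the same.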